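`CC(=O)[C:2]1=[CH:1][CH:4]=[CH:5][C@H:7]1[Si:8](C)(C)C>>CC(=O)[C:2]1([Si:8](C)(C)C)[CH:1]=[CH:4][CH:5]=[CH:7]1`

`C[Si:8](C)(C)[C@@H:7]1[CH:5]=[CH:4][CH:1]=[C:2]1c1ccco1>>C[Si:8](C)(C)[C:2]1(c2ccco2)[CH:7]=[CH:5][CH:4]=[CH:1]1`

As drawn, from left to right, either reaction is a [1,5]-sigmatropic shift of a silyl group around a cyclopentadiene ring.

What stays the same in both: a ring of five carbons carrying a trimethylsilyl group, and the labels on the reacting atoms. Ring order in the reactants: C2, C1, C4, C5, C7, then back to C2, with double bonds C2-C1 and C4-C5. C7 is the saturated ring carbon; it holds a hydrogen and the silicon Si8, which carries three methyl groups. Bond changes, identical for the two members: Si8-C2 forms, Si8-C7 breaks, C7-C5 and C1-C4 rise to double bonds, C2-C1 and C4-C5 drop to single bonds.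

The one thing changed is the group on C2, so it sits directly on an atom that gains a bond. C2 is also the ring neighbour of C7. In the acetyl member that group is an acetyl group, bound to C2 through its carbonyl carbon. In the 2-furyl member it is a furan ring, bound to C2 through the ring carbon next to its oxygen. Each product has C2 as its saturated ring carbon, holding Si8 and the acetyl or 2-furyl group, with double bonds C1-C4 and C7-C5.

Which barrier is the lower is said only for gaps over 1.0 kcal/mol; the level and the medium stay the same throughout: B3LYP-D3(BJ)/def2-SVP, in the gas phase; a barrier means, for both members, the height above the reactant at its lowest located minimum; one set of geometries, from B3LYP-D3(BJ)/def2-SVP, serves both kinds of energy, and the harmonic frequencies come from there too; the free energies are for 298.15 K, each molecule taken as an ideal gas at 1 atm.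

For the acetyl member the barrier in electronic energy is 15.6 kcal/mol, for the 2-furyl member it is 17.4 kcal/mol; the acetyl member's is the lower by 1.8 kcal/mol.

In free energy one finds a barrier of 16.7 kcal/mol for the acetyl member and of 18.6 kcal/mol for the 2-furyl member: the two lie 1.9 kcal/mol apart, and the acetyl member has the lower barrier.

The change from electronic energy to free energy moves the acetyl member's barrier by +1.1 kcal/mol and the 2-furyl member's by +1.2 kcal/mol: the gap (the 2-furyl member's barrier less the acetyl member's) goes from +1.8 kcal/mol to +1.9 kcal/mol and so moves by 0.1 kcal/mol.

Over 132 counted pairs, made of 107 reactions of this class, the median size of a barrier's move is 0.5 kcal/mol, that of a gap's move 0.3 kcal/mol; 0.6 kcal/mol or less is the move of eight gaps in ten; the order that is called in electronic energy, in 98 pairs, stands in free energy in 93, is turned round in none and is too close to call in 5; this pair is one of those counted.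

With a further pair of the class in view, the gap in free energy is estimated as the gap in electronic energy, plus or minus 0.6 kcal/mol in eight cases of ten; against a gap's 0.3 kcal/mol, a barrier's own median move is 0.5 kcal/mol: more, but not twice as much; these numbers leave aside how near the harmonic treatment comes to the truth.

With 0.1 kcal/mol, the move of this pair's gap lies within the allowance of 0.6 kcal/mol; the order of the two holds, with the acetyl member the lower in electronic energy as in free energy.

How often such an estimate holds was counted on some computed cases of the class; for further cases it may hold less often.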